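Look at the two structures as drawn, `C[C:6]1=[C:1](Oc2ccccc2)[CH2:8]N(C)[CH2:4]1` and `C[C:6]1=[C:1](c2ccc([N+](=O)[O-])cc2)[CH2:8]N(C)[CH2:4]1`. Each is a five-membered ring with a methylated nitrogen. The two carbons flanking that nitrogen are C8 and C4. C8 carries H8 and C4 carries H4. Those two hydrogens are the ones that leave: H8-H4 forms, while H8-C8 and C4-H4 break.

Where does the one change sit? It sits on C1, which is double-bonded to C6. C6 holds a methyl group and is joined to C4. C1 is joined to C8, so the varied group stands right next to a reacting carbon. You compare a phenoxy group, attached through its oxygen, with a 4-nitrophenyl group, attached through a ring carbon.

What should that change do? The forecaster reasoned that the electrons of the two loosening carbon-hydrogen bonds would be pushed into the ring. It expected the 4-nitrophenyl group to take up this density through conjugation. A phenoxy oxygen should do the opposite: its lone pair should donate into a ring already rich in electrons, and it should also hold the reactant's double bond down in energy. The forecaster concluded that the 4-nitrophenyl member would have the lower barrier. It also guessed the size of the gap.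

The level is ωB97M-V/def2-TZVP//B3LYP-D3(BJ)/def2-SVP in the gas phase and the energies are given in electronic energy, unless something else is named; a barrier is counted from the reactant at its lowest located minimum. On the direction of the effect, the blind forecast that the 4-nitrophenyl member would have the lower barrier holds: the barrier in electronic energy above the reactant at its lowest located minimum at ωB97M-V/def2-TZVP//B3LYP-D3(BJ)/def2-SVP in the gas phase for the 4-nitrophenyl member, 47.9 kcal/mol, is lower than that for the phenoxy member, 50.2 kcal/mol. The blind forecast of 1.5 kcal/mol for the gap by which the 4-nitrophenyl member would lie below the other, both barriers taken in electronic energy above the reactant at its lowest located minimum at ωB97M-V/def2-TZVP//B3LYP-D3(BJ)/def2-SVP in the gas phase, came out 0.8 kcal/mol too small, which counts as a hit. The barrier in electronic energy above the reactant at its lowest located minimum at ωB97M-V/def2-TZVP//B3LYP-D3(BJ)/def2-SVP in the gas phase of the phenoxy member lies 2.3 kcal/mol above that of the 4-nitrophenyl member.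

Now open each transition state. What should you ask about next? Start with H8-C8, the bond on the carbon beside the group, and then take its partner C4-H4. Bond orders are Wiberg bond orders in the IAO basis and charges are IAO charges, at B3LYP-D3(BJ)/def2-SVP.

Take the phenoxy member: H8-C8 at the transition state of the phenoxy member, 1.52 Å, and C4-H4, 1.50 Å, are about the same. At the transition state of the phenoxy member, H8-C8 and C4-H4 are about equally far along.

Now the 4-nitrophenyl member: H8-C8 at the transition state of the 4-nitrophenyl member, 1.49 Å, and C4-H4, 1.52 Å, are about the same. C4-H4 and H8-C8 are about equally far along at the transition state of the 4-nitrophenyl member.

What about the distance between the two hydrogens, and the charges on the reacting atoms? The two members are about the same in the H8-H4 distance, the H8-C8 distance, the C4-H4 distance, the charge on H8, the charge on C8, the charge on C4 and the charge on H4, all at the transition state.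

And where on the path do these saddle points sit? The transition state is central in both members.

Where does the step end, once the two products have separated? The reaction energy in electronic energy between the separate, relaxed molecules of the two sides at ωB97M-V/def2-TZVP//B3LYP-D3(BJ)/def2-SVP in the gas phase for the phenoxy member, 10.8 kcal/mol, is higher than that for the 4-nitrophenyl member, 7.2 kcal/mol.

One last question for you: what do the barriers look like with the method used for the geometries? The barrier in electronic energy above the reactant at its lowest located minimum at B3LYP-D3(BJ)/def2-SVP in the gas phase for the phenoxy member, 47.6 kcal/mol, is higher than that for the 4-nitrophenyl member, 45.3 kcal/mol.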